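`C[C:2](=O)[C:7]1(C2CC2)[CH:6]=[CH:9][CH:5]=[CH:8]1>>C[C:2](=O)[C@H:6]1[C:7](C2CC2)=[CH:8][CH:5]=[CH:9]1`

`COC(=O)C[C:7]1([C:2](C)=O)[CH:6]=[CH:9][CH:5]=[CH:8]1>>COC(=O)C[C:7]1=[CH:8][CH:5]=[CH:9][C@@H:6]1[C:2](C)=O`

The two reactions shown share their class: either one, taken from left to right as drawn, is a [1,5]-sigmatropic shift of an acyl group around a cyclopentadiene ring.

The single change between the two structures is the group on C7: a cyclopropyl group in the cyclopropyl member, a (methoxycarbonyl)methyl group in the (methoxycarbonyl)methyl member. On the left-hand side of each reaction stands a cyclopentadiene in which C7 is the ring carbon without a ring double bond. It is bonded to C6 and C8 in the ring, and it bears the changed group and an acetyl group, whose carbonyl carbon is C2. The ring double bonds lie at C6-C9 and C5-C8. On the right-hand side stands an isomer of that molecule, with the acetyl group on C6 and the changed group on a doubly bonded C7. In both members the right-hand side has the new bond C2-C6, and C2-C7 is lost. C7-C8 and C9-C5 each rise to a double bond, and C6-C9 and C5-C8 each drop to a single bond. The changed group therefore stands directly on an atom whose bonds change, on both sides. On the right-hand side it is also next to C6, the atom that bears the acetyl group.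

Reactants and products keep the structures optimised at B3LYP-D3(BJ)/def2-SVP, where their harmonic frequencies are computed as well; the reaction energies compared come from the single level B3LYP-D3(BJ)/def2-SVP, for the gas phase; lower means further towards the negative; at 1.0 kcal/mol or less apart, two reaction energies are too close to call; either member's reaction energy is a difference between the reactant and the product, each at its lowest located minimum: right-hand side less left-hand side; zero-point correction means adding, for each molecule, the energy that its harmonic vibrations keep at absolute zero.

The reaction energies in electronic energy are -4.4 kcal/mol (the cyclopropyl member) and -1.3 kcal/mol (the (methoxycarbonyl)methyl member): a difference of 3.1 kcal/mol, and the cyclopropyl member lies lower.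

In the zero-point-corrected energy, -4.5 kcal/mol is computed as the reaction energy of the cyclopropyl member, -1.4 kcal/mol as that of the (methoxycarbonyl)methyl member: the cyclopropyl member is lower in reaction energy by 3.1 kcal/mol.

The (methoxycarbonyl)methyl member's reaction energy less the cyclopropyl member's equals the energy of an exchange on paper, in which the (methoxycarbonyl)methyl member's reaction runs forwards and the cyclopropyl member's backwards.

Between electronic energy and the zero-point-corrected energy the shifts in reaction energy are -0.1 kcal/mol for the cyclopropyl member, -0.1 kcal/mol for the (methoxycarbonyl)methyl member: the difference stays at +3.1 kcal/mol, the same to the tenth.

In this class, where 126 pairs of 121 reactions are counted, this change of the kind of energy shifts a reaction energy by 0.2 kcal/mol and the difference within a pair by 0.1 kcal/mol, median sizes; in eight pairs out of ten the difference changes by at most 0.2 kcal/mol; a lower member is named in electronic energy in 60 pairs; in the zero-point-corrected energy that member stays lower in 56, gives way in none, and the call is too close in 4; this pair was itself counted.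

If a further pair from the class is to be judged, take the difference in the zero-point-corrected energy to be its value in electronic energy: within 0.2 kcal/mol of that value eight times out of ten; in 56 of the 60 ranked pairs the lower member stays the same; one reaction energy alone shifts by 0.2 kcal/mol in the median, at least double the 0.1 kcal/mol of a difference; the 0.2 kcal/mol reflects how the differences scatter, not how accurate the harmonic treatment is.

In this pair the difference is the same to the tenth at both settings, within the rule's 0.2 kcal/mol; the ranking is the same both times: the cyclopropyl member lies lower in electronic energy and in the zero-point-corrected energy.

How often such an estimate holds was counted on some computed cases of the class; for further cases it may hold less often.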